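Notes to self: the bonds to make and break, reading `COC(=O)[C:6](S(C)(=O)=O)=[N+:8]=[N-:3].c1coc([C:5]#[CH:9])c1>>COC(=O)[C@:6]1(S(C)(=O)=O)[N:8]=[N:3][C:5](c2ccco2)=[CH:9]1` from left to right. As drawn, from left to right, this step is a 1,3-dipolar cycloaddition of a diazo compound to an alkyne. Two bonds form, C6-C9 and N3-C5. C6-N8 drops to a single bond. C5-C9 starts as the triple bond of the alkyne and ends as a double bond.

Left partner, `COC(=O)[C:6](=[N+:8]=[N-:3])S(C)(=O)=O`: the chain C6, N8, N3 is the diazo unit, with N3 at its end. N8 carries the formal plus charge and N3 the formal minus. Besides N8, the diazo carbon C6 has two substituents: a methyl ester group, attached through its carbonyl carbon, and a methylsulfonyl group, attached through sulfur.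

Right partner, `[CH:9]#[C:5]c1ccco1`: a terminal alkyne on a furan ring. C5 is the internal alkyne carbon, bonded to the ring carbon next to the furan oxygen. C9 is the terminal alkyne carbon and carries the one hydrogen.

The pairing as drawn: the diazo carbon C6 meets the terminal carbon C9, and the end nitrogen N3 meets the furan-bearing carbon C5.

What is new in `COC(=O)[C@@:6]1(S(C)(=O)=O)[CH:9]=[C:5](c2ccco2)[N:3]=[N:8]1` is a five-membered ring of C6, N8, N3, C5 and C9. C6 is now a ring carbon with four single bonds, to N8, C9, the ester group and the methylsulfonyl group, and it is drawn as a stereocentre. Neither nitrogen carries a formal charge. C5 bears the furan ring and N3, and its double bond runs to C9, which still carries its hydrogen.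

Electronic energies in the gas phase, barriers from the separated molecules; both levels on geometries from B3LYP-D3(BJ)/def2-SVP. This step's barrier reads 14.9 kcal/mol at B3LYP-D3(BJ)/def2-SVP and 21.9 kcal/mol at ωB97M-V/def2-TZVP, a move by +7.0 kcal/mol. That move has a median of +3.7 kcal/mol in its class (226 steps computed alike) and runs from +2.8 kcal/mol to +6.4 kcal/mol in eight of ten: this step lies over the upper end of that span. The barrier at B3LYP-D3(BJ)/def2-SVP with the class's median added came within 2.7 kcal/mol of the barrier at ωB97M-V/def2-TZVP in eight of ten or more of these steps: allow for as much on a next step of the class. For this step the sum did not come within the allowance: 18.6 kcal/mol, 3.3 kcal/mol from its barrier at ωB97M-V/def2-TZVP.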